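`C(N(C(=O)c1ccc(cc1)OC)c1c(NC(c2ccc(C(C)(C)C)cc2)=O)ccc([c:1]1)NS(=O)(C)=O)[CH:4]=[CH2:5]`

Student: How does the radical carbon C1 bond to the allyl group in this step, and how high is the barrier?

Tutor: Begin with the groups around the reacting atoms in `C(N(C(=O)c1ccc(cc1)OC)c1c(NC(c2ccc(C(C)(C)C)cc2)=O)ccc([c:1]1)NS(=O)(C)=O)[CH:4]=[CH2:5]>>c1c(C(C)(C)C)ccc(c1)C(=O)Nc1c2[c:1](c(cc1)NS(C)(=O)=O)[CH2:5][CH:4]CN2C(c1ccc(OC)cc1)=O`. C1 is the ring carbon that carries the unpaired electron. Its two ring neighbours are the carbon bearing the methanesulfonylamino group and the carbon bearing the tertiary amide nitrogen. That nitrogen holds a methoxybenzoyl group and the allyl chain, whose double bond joins C4 and C5. C5 is the terminal methylene, and C4 is bonded to the methylene on the nitrogen. The other ring neighbour of the nitrogen-bearing carbon carries another amide, with a tert-butylbenzoyl group. As drawn, the step is a closure of a six-membered ring by an aryl radical onto an allyl group. One new bond has to form, C5-C1, and none is drawn as breaking. C5-C4 becomes single, and the product carries its unpaired electron on C4.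

That leaves two questions for the transition state. How close are C5 and C1 there, and how much has the double bond stretched? The drawn double bond shows C5-C4 measuring 1.32 Å at the path's reactant end. For the two carbons the computation finds a C5-C1 length of 2.33 Å in the transition structure, beside a C5-C4 length of 1.35 Å at the saddle point. The new ring carries a C5-C1 separation of 1.51 Å in the path's last minimum and a C5-C4 distance of 1.49 Å at the product end.

How high is the barrier, and how do the two sides compare in energy? For the energies, the measure is gas-phase free energy (298 K, 1 atm, Grimme's treatment of low modes), from the reactant-side minimum. Behind the structures and energies stands OrbMol v2, which is a neural network potential. The step has a barrier of 4.2 kcal/mol. It comes with a reaction energy of -38.0 kcal/mol between the path's two minima. The path was traced from one starting conformer. The potential stands in for ωB97M-V/def2-TZVPD.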